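The reaction as drawn is `O=[C:6]=[C:3](Cl)Cl.CN(C)C(=O)C[C:7]#[CH:2]>>CN(C)C(=O)C[C:7]1=[CH:2][C:3](Cl)(Cl)[C:6]1=O`. Two chlorine atoms sit on C3, and C6 next to it carries the oxygen. C2 is the alkyne end that bears a hydrogen. C7 is the other alkyne carbon, and a methylene group links it to the dimethylamide group.

As drawn, from left to right, this step is a [2+2] cycloaddition of a ketene with an alkyne to a cyclobutenone.

Two bonds form, C3-C2 and C6-C7. C3-C6 drops to a single bond, and C7-C2 is drawn triple on the left and double on the right.

How high is the saddle point of this step, in which kind of energy, and counted from where? The level is ωB97M-V/def2-TZVP//B3LYP-D3(BJ)/def2-SVP in the gas phase, the energies are given in electronic energy and a barrier is counted from the separated molecules, unless something else is named. On that footing the calculation places a barrier that comes to 17.8 kcal/mol above the separated molecules, in electronic energy at ωB97M-V/def2-TZVP//B3LYP-D3(BJ)/def2-SVP in the gas phase.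

What happens to that figure once vibration enters? Zero-point energy is the vibrational energy that a molecule keeps even in its lowest state. With this term the step has a barrier that comes to 18.1 kcal/mol above the separated molecules, in electronic energy with zero-point energy at ωB97M-V/def2-TZVP//B3LYP-D3(BJ)/def2-SVP in the gas phase. At B3LYP-D3(BJ)/def2-SVP in the gas phase, electronic energy with zero-point energy in place of electronic energy moves the barrier, counted from the separated molecules, by 0.3 kcal/mol: the two values count as about the same.

Enthalpy is the next kind of energy to ask about. Here the step has a barrier that comes to 17.7 kcal/mol above the separated molecules, in enthalpy at ωB97M-V/def2-TZVP//B3LYP-D3(BJ)/def2-SVP in the gas phase.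

And free energy? The step now has a barrier that comes to 30.8 kcal/mol above the separated molecules, in free energy (harmonic, 1 atm) at ωB97M-V/def2-TZVP//B3LYP-D3(BJ)/def2-SVP in the gas phase. At B3LYP-D3(BJ)/def2-SVP in the gas phase, free energy (harmonic, 1 atm) in place of electronic energy raises the barrier, counted from the separated molecules, by 13.0 kcal/mol.

Does the treatment of the low modes move that figure? With this treatment the step has a barrier that comes to 31.7 kcal/mol above the separated molecules, in free energy (low modes after Grimme, 1 atm) at ωB97M-V/def2-TZVP//B3LYP-D3(BJ)/def2-SVP in the gas phase.

What of the standard state? The harmonic treatment now brings a barrier that comes to 28.9 kcal/mol above the separated molecules, in free energy (harmonic, 1 M) at ωB97M-V/def2-TZVP//B3LYP-D3(BJ)/def2-SVP in the gas phase. The low-mode treatment brings a barrier that comes to 29.8 kcal/mol above the separated molecules, in free energy (low modes after Grimme, 1 M) at ωB97M-V/def2-TZVP//B3LYP-D3(BJ)/def2-SVP in the gas phase.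

From where is the barrier counted? Up to here the zero has been the separated molecules. The two partners also form a complex at the reactant end of the path, and that minimum is a second zero. This zero brings a barrier that comes to 21.4 kcal/mol above the complex of the two partners, in electronic energy at ωB97M-V/def2-TZVP//B3LYP-D3(BJ)/def2-SVP in the gas phase. Its free-energy counterpart is a barrier that comes to 24.9 kcal/mol above the complex of the two partners, in free energy (harmonic, 1 M) at ωB97M-V/def2-TZVP//B3LYP-D3(BJ)/def2-SVP in the gas phase.

How far apart do the two zeros lie? Counted from the complex of the two partners the barrier in electronic energy at B3LYP-D3(BJ)/def2-SVP in the gas phase is 5.8 kcal/mol higher than counted from the separated molecules. One caution: in a basis of this size each partner borrows the other's basis functions once the two are close, which lowers the complex and the transition state by a few kcal/mol against the separated molecules (basis-set superposition).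

Where does the step lead? The path has a reaction energy that comes to -53.8 kcal/mol between the minima at the two ends of the path, in electronic energy at B3LYP-D3(BJ)/def2-SVP in the gas phase. The step ends with a reaction energy that comes to -52.9 kcal/mol between the minima at the two ends of the path, in electronic energy at ωB97M-V/def2-TZVP//B3LYP-D3(BJ)/def2-SVP in the gas phase.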